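`C[C:4](C)=[O+:5][O-:7].Fc1c(F)c(F)c(C[OH:6])c(F)c1F`

Two methyl groups sit on C4 of the carbonyl oxide `C[C:4](C)=[O+:5][O-:7]`, and C4 is drawn with a double bond to O5. O5 carries a formal positive charge and is joined to the end oxygen O7, which carries a formal negative charge. The other molecule is the alcohol `Fc1c(F)c(F)c(C[OH:6])c(F)c1F`, where O6 holds H6 on one side and a methylene group on the other. That methylene stands on a benzene ring with fluorine on each of the five remaining ring carbons, which puts the nearest ring carbon two bonds from O6. On the right of the arrow stands one molecule, `C[C:4](C)([O:5][OH:7])[O:6]Cc1c(F)c(F)c(F)c(F)c1F`.

The step drawn here, read from left to right, is an addition of the O-H bond of a single water or alcohol molecule across a carbonyl oxide, computed in the gas phase.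

Two bonds are new on the product side, and one is gone. C4-O6 forms, joining the alcohol's oxygen to the carbon of the carbonyl oxide, which now has four neighbours in place of three. O7-H6 forms as well, and O6-H6 breaks, with H6 now on the end oxygen of the former carbonyl oxide. O7 is now the hydroxyl oxygen of a hydroperoxide group, and O6 is an ether oxygen between C4 and the methylene. C4-O5 drops to a single bond. Both formal charges of the carbonyl oxide are gone from the drawing of the product.

Energies, geometries and harmonic frequencies alike come from B3LYP-D3(BJ)/def2-SVP, gas phase; in this class two molecules become one; a reaction energy here is the product side's energy less the reactant side's, taken between the separate, relaxed molecules of the two sides; 298.15 K, every species an ideal gas at 1 atm. The electronic reaction energy of this step, -45.0 kcal/mol, becomes -28.0 kcal/mol in free energy: the correction amounts to +17.0 kcal/mol. By itself the entropy term is +14.3 kcal/mol: of two molecules' translation and rotation only one molecule's is left in the product; the rest of the correction, +2.7 kcal/mol, is zero-point energy and thermal enthalpy. Across all classes, over 22,021 computed steps in which two molecules become one (none larger than 28 non-hydrogen atoms), the corrections centre on a median of +18.1 kcal/mol, with four in five between +16.1 kcal/mol and +19.7 kcal/mol; a step of an unknown class can go by this: add 18.1 kcal/mol to its electronic reaction energy, give or take 2.0 kcal/mol. That count is mostly of cycloadditions, though, and a whole class of any kind can lie outside its margin, often at about 15 kcal/mol. Among 95 counted steps of this class the median correction is +15.4 kcal/mol; +13.6 kcal/mol to +16.6 kcal/mol holds four in five; the step told here stands over that range. With the class known, add 15.4 kcal/mol to a further step's electronic reaction energy to get the one in free energy, with a margin of 1.8 kcal/mol (how far that range reaches from its median); the two margins come from how far the corrections scatter; the error of the level itself is in neither. Worked on this step, the rule by the count of molecules gives -26.9 kcal/mol; computed: -28.0 kcal/mol; 1.1 kcal/mol apart, inside the count's margin of 2.0 kcal/mol. Worked with the class's median, -45.0 kcal/mol plus 15.4 kcal/mol comes to -29.6 kcal/mol, 1.6 kcal/mol from the computed -28.0 kcal/mol, inside the class's margin of 1.8 kcal/mol; the nearer estimate is the coarser one; since the class's margin is the longer side of the class's range, a step beyond the end nearer the median can still lie inside that margin.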